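`[CH2:6]=[S+:9][O-:1].C/[CH:7]=[CH:3]\c1cc(F)cc(F)c1>>C[C@@H:7]1[O:1][S:9][CH2:6][C@@H:3]1c1cc(F)cc(F)c1`

`[CH2:6]=[S+:9][O-:1].C/[CH:7]=[CH:3]\CO>>C[C@@H:7]1[O:1][S:9][CH2:6][C@@H:3]1CO`

The pair shown is made of two reactions of a single class: each time, from left to right as drawn, a 1,3-dipolar cycloaddition of a sulfine (a thiocarbonyl oxide) to an alkene.

One change separates the two: C3 of the alkene carries a 3,5-difluorophenyl ring in the 3,5-difluorophenyl member and a hydroxymethyl group in the hydroxymethyl member. Left-hand side, both members: two separate molecules. One is the sulfine, with atoms C6, S9 and O1, drawn with a C6-S9 double bond, a plus charge on S9 and a minus charge on O1. The other is the alkene, with its double bond between C3 and C7 and a methyl group on C7. Right-hand side, both members: one molecule, a ring of five atoms running O1, S9, C6, C3, C7 and back to O1, with no formal charges. Two bonds are new there: C6-C3 forms and O1-C7 forms. No link between atoms is lost outright, but C6-S9 drops to a single bond and C3-C7 drops to a single bond. Note for later: the changed group stands on C3 on both sides, directly on an atom whose bonds change. On the left, C3 is a carbon of the alkene double bond; on the right, it is a ring carbon bonded to C6 and C7. In the hydroxymethyl member, the oxygen stands one carbon away from C3; in the 3,5-difluorophenyl member, the fluorines stand on the benzene ring, further off.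

Both reaction energies are defined alike: the difference between the separate, relaxed molecules of the two sides, with the left-hand side subtracted; the four reaction energies are electronic energies, computed for the gas phase; reactants and products keep the structures optimised at B3LYP-D3(BJ)/def2-SVP, at whichever level their energy is computed; lower means further towards the negative; at 1.0 kcal/mol or less apart, two reaction energies are too close to call.

At B3LYP-D3(BJ)/def2-SVP the reaction energy of the 3,5-difluorophenyl member is -46.5 kcal/mol and that of the hydroxymethyl member -47.6 kcal/mol: the hydroxymethyl member is lower in reaction energy by 1.1 kcal/mol.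

The reaction energies at B3LYP-D3(BJ)/def2-TZVP are -28.9 kcal/mol (the 3,5-difluorophenyl member) and -30.8 kcal/mol (the hydroxymethyl member): the hydroxymethyl member is lower in reaction energy by 1.9 kcal/mol.

On paper, the hydroxymethyl member's reaction forwards and the 3,5-difluorophenyl member's backwards add up to an exchange, whose energy is the hydroxymethyl member's reaction energy less the 3,5-difluorophenyl member's.

The shifts from B3LYP-D3(BJ)/def2-SVP to B3LYP-D3(BJ)/def2-TZVP are +17.6 kcal/mol (the 3,5-difluorophenyl member) and +16.8 kcal/mol (the hydroxymethyl member); the difference between the two changes by 0.8 kcal/mol, from -1.1 kcal/mol to -1.9 kcal/mol.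

The count for this class covers 495 pairs built from 378 reactions: one reaction energy shifts by 18.3 kcal/mol and a pair's difference by 0.6 kcal/mol (median sizes); in eight pairs out of ten the difference changes by 1.5 kcal/mol at most; for the 384 pairs that can be ranked at B3LYP-D3(BJ)/def2-SVP, the ranking at B3LYP-D3(BJ)/def2-TZVP is the same in 339, reversed in 2 and too close to call in 43; this pair was itself counted for the class.

If a pair is a new one of this class, carry the difference at B3LYP-D3(BJ)/def2-SVP over unchanged; eight times out of ten the difference at B3LYP-D3(BJ)/def2-TZVP lies within 1.5 kcal/mol of that; the lower member stays the lower in 339 of 384 pairs that can be ranked; for a single reaction energy the median shift is 18.3 kcal/mol: at least twice a difference's 0.6 kcal/mol; the 1.5 kcal/mol reflects how the differences scatter, not how accurate either level is.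

This pair's own difference changes by 0.8 kcal/mol between the two settings, within the rule's 1.5 kcal/mol; at B3LYP-D3(BJ)/def2-SVP as at B3LYP-D3(BJ)/def2-TZVP, the lower reaction energy belongs to the hydroxymethyl member.

How often such an estimate holds was counted on some computed cases of the class; for further cases it may hold less often.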